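`c1ccc([N+:4](=[NH:2])[NH-:5])cc1.C[C:8]#[C:3]C`

The ring in which the bonds change has five atoms: N2, N4 and N5 of the azimine unit in `[NH:2]=[N+:4]([NH-:5])c1ccccc1`, which carries the phenyl group on N4, and C8 and C3 of the alkyne `C[C:8]#[C:3]C`. Two new bonds close this ring, N2-C8 and N5-C3, while C8-C3 drops from a triple to a double bond and N2-N4 drops to a single bond in the product `CC1=C(C)NN(c2ccccc2)N1`. As drawn, from left to right, this step is a 1,3-dipolar cycloaddition of an azimine to an alkyne. How high is the climb to the saddle point of this step? And what does that height refer to, when one saddle point can be quoted in several kinds of energy and from more than one starting point?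

The level is ωB97M-V/def2-TZVP//B3LYP-D3(BJ)/def2-SVP in the gas phase and the energies are given in electronic energy, unless something else is named; a barrier is counted from the separated molecules. On this convention, the saddle point carries a 23.4 kcal/mol barrier in electronic energy above the separated molecules at ωB97M-V/def2-TZVP//B3LYP-D3(BJ)/def2-SVP in the gas phase. What happens once the vibrations enter the count? With their zero-point energy included, the calculation arrives at a 24.4 kcal/mol barrier in electronic energy with zero-point energy above the separated molecules at ωB97M-V/def2-TZVP//B3LYP-D3(BJ)/def2-SVP in the gas phase. The step to enthalpy brings a 23.8 kcal/mol barrier in enthalpy above the separated molecules at ωB97M-V/def2-TZVP//B3LYP-D3(BJ)/def2-SVP in the gas phase. Going from electronic energy to enthalpy at B3LYP-D3(BJ)/def2-SVP in the gas phase moves the barrier, counted from the separated molecules, by 0.4 kcal/mol, which counts as about the same.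

Free energy comes next, at first with every vibration treated as harmonic, and the saddle point stands at a 36.4 kcal/mol barrier in free energy (harmonic, 1 atm) above the separated molecules at ωB97M-V/def2-TZVP//B3LYP-D3(BJ)/def2-SVP in the gas phase. Going from electronic energy to free energy (harmonic, 1 atm) at B3LYP-D3(BJ)/def2-SVP in the gas phase raises the barrier, counted from the separated molecules, by 13.1 kcal/mol. The treatment of low modes after Grimme gives each vibration an entropy between that of a harmonic oscillator and that of a free rotor, closer to the rotor the softer the vibration, while zero-point energy and enthalpy stay harmonic. Handled in this way, the saddle point lies at a 36.3 kcal/mol barrier in free energy (low modes after Grimme, 1 atm) above the separated molecules at ωB97M-V/def2-TZVP//B3LYP-D3(BJ)/def2-SVP in the gas phase. Going from electronic energy to free energy (low modes after Grimme, 1 atm) at B3LYP-D3(BJ)/def2-SVP in the gas phase raises the barrier, counted from the separated molecules, by 12.9 kcal/mol. Another setting is the standard state: the harmonic treatment then gives a 34.5 kcal/mol barrier in free energy (harmonic, 1 M) above the separated molecules at ωB97M-V/def2-TZVP//B3LYP-D3(BJ)/def2-SVP in the gas phase, and the treatment after Grimme gives a 34.4 kcal/mol barrier in free energy (low modes after Grimme, 1 M) above the separated molecules at ωB97M-V/def2-TZVP//B3LYP-D3(BJ)/def2-SVP in the gas phase.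

From where is the barrier to be counted? A second starting point gives a 23.8 kcal/mol barrier in electronic energy above the complex of the two partners at ωB97M-V/def2-TZVP//B3LYP-D3(BJ)/def2-SVP in the gas phase. The same starting point carries a 22.8 kcal/mol barrier in enthalpy above the complex of the two partners at ωB97M-V/def2-TZVP//B3LYP-D3(BJ)/def2-SVP in the gas phase. With low modes treated after Grimme, it carries a 25.5 kcal/mol barrier in free energy (low modes after Grimme, 1 atm) above the complex of the two partners at ωB97M-V/def2-TZVP//B3LYP-D3(BJ)/def2-SVP in the gas phase. How far apart do the two starting points lie? The barrier in electronic energy at B3LYP-D3(BJ)/def2-SVP in the gas phase counted from the complex of the two partners and that counted from the separated molecules lie 0.8 kcal/mol apart, which counts as about the same. Keep basis-set superposition in mind: with a double-zeta basis, partners that sit close use each other's basis functions, so the complex and the saddle point both come out a few kcal/mol too low relative to the separated molecules.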